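The structures as drawn put a chlorine atom on one reacting carbon and a methoxy group on another: `Cl[C:2]#[N+:3][O-:6].CO[C:7]1=[CH:1]CCCC1=O>>CO[C@@:7]12C(=O)CCC[C@@H:1]1[C:2](Cl)=[N:3][O:6]2`. The step drawn here, read from left to right, is a 1,3-dipolar cycloaddition of a nitrile oxide to an alkene. The nitrile oxide `[O-:6][N+:3]#[C:2]Cl` is a chain of four atoms: chlorine, C2, N3 and O6. C2 carries the chlorine and is drawn with a triple bond to N3; N3 bears the formal positive charge and O6 the formal negative charge. The alkene `CO[C:7]1=[CH:1]CCCC1=O` is a six-membered carbon ring that holds a ketone. Its ring double bond joins C1 and C7. C7 carries the methoxy group through its oxygen and is bonded on its other side to the ketone carbon. C1 carries one hydrogen, and three methylene groups link it round the ring to the ketone carbon. Two bonds form: C2-C1 and O6-C7. The chlorine-bearing carbon of the nitrile oxide thus bonds to the hydrogen-bearing carbon of the alkene, and the oxygen end bonds to the methoxy-bearing carbon. C1-C7 drops to a single bond, and C2-N3, drawn triple in the reactant, is drawn double in the product. At the saddle point the reacting atoms form a ring of five atoms. New in the product `CO[C@:7]12[O:6][N:3]=[C:2](Cl)[C@H:1]1CCCC2=O` is the ring through C1, C2, N3, O6 and C7, fused to the carbon ring at C1-C7. C7 now bears O6 beside its methoxy group, C1 bears C2 beside its hydrogen, and C2 keeps its chlorine. Barriers from the complex of the two partners, in electronic energy, in the gas phase, on geometries optimised at B3LYP-D3(BJ)/def2-SVP. The two molecules first bind to a complex that lies 6.3 kcal/mol below them at B3LYP-D3(BJ)/def2-SVP; from the separated molecules the saddle point stands at 0.7 kcal/mol: the barriers here count from the complex, where the climb starts. Keep basis-set superposition in mind: with a double-zeta basis, partners that sit close use each other's basis functions, so the complex and the saddle point both come out a few kcal/mol too low relative to the separated molecules. Between B3LYP-D3(BJ)/def2-SVP and ωB97M-V/def2-TZVP this step's barrier moves by +4.0 kcal/mol: from 7.0 kcal/mol to 11.0 kcal/mol. For that change the class's median is +2.7 kcal/mol over 1,474 steps computed alike; eight of ten lie between +1.7 kcal/mol and +3.5 kcal/mol; this step lies over the upper end of that span. For a next step of this class computed alike: add the class's median to the barrier at B3LYP-D3(BJ)/def2-SVP and allow for 1.0 kcal/mol: in eight of ten or more of these steps the sum lay that near the barrier at ωB97M-V/def2-TZVP. This step's own sum, 9.7 kcal/mol, misses its barrier at ωB97M-V/def2-TZVP by 1.3 kcal/mol: more than the allowance; taken as it is, the barrier at B3LYP-D3(BJ)/def2-SVP misses that at ωB97M-V/def2-TZVP by 4.0 kcal/mol; this step is one of the 1,474 steps counted.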